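`CCC[C@@H:2](C)[C:7](=O)[N:8]=[N+:4]=[N-:9]`

Start with the carbon that moves, C2. It carries one hydrogen, a methyl group and a straight propyl chain, and its fourth bond goes to the carbonyl carbon C7. As drawn, C2 is a stereocentre. C7 bears the carbonyl oxygen and, on its other side, N8, the inner end of an azide chain of three nitrogens: N8, N4, N9. In that chain N4 carries the formal positive charge and N9 the formal negative one, and each of the two links is drawn as a double bond. The molecule has no ring, and the methyl group and the propyl chain are plain saturated carbon. The starting material is `CCC[C@@H](C)C(=O)N=[N+]=[N-]`, and with labels on the reacting atoms it is `CCC[C@@H:2](C)[C:7](=O)[N:8]=[N+:4]=[N-:9]`.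

One molecule goes in and two come out: `CCC[C@@H:2](C)[C:7](=O)[N:8]=[N+:4]=[N-:9]>>CCC[C@@H:2](C)[N:8]=[C:7]=O.[N:4]#[N:9]`. C2-C7 breaks and C2-N8 forms, so the carbon group on C7 moves over to the neighbouring nitrogen. In the same step N8-N4 breaks, and N4 and N9 leave as dinitrogen, `[N:4]#[N:9]`, as N4-N9 rises to a triple bond. C7-N8 rises to a double bond.

The organic product is the isocyanate `CCC[C@@H](C)N=C=O`, labelled `CCC[C@@H:2](C)[N:8]=[C:7]=O`. Every group has a new neighbour or an old one that can be named. C2 still holds its hydrogen, its methyl group and its propyl chain, and its fourth bond now goes to N8. N8 is joined by double bonds in a line to C7, and C7 still bears its oxygen at the far end of the chain. The stereocentre at C2 is drawn with the same sense on both sides, with N8 in the place of C7.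

This reaction's class has a card, which rests on 34 reactions of our own computing; each is, as drawn, a Curtius rearrangement, and has a path that joins its two ends; all of them start from an acyl azide in which a secondary carbon shifts (Curtius). Energies are electronic energies at ωB97M-V/def2-TZVP//B3LYP-D3(BJ)/def2-SVP in the gas phase; a barrier counts from the minimum at the reactant end of the path. From 25.7 kcal/mol to 29.6 kcal/mol run the middle eight tenths of the card's barriers; the median of all is 26.5 kcal/mol. With each member left out in turn, the median of the others misses its barrier by 1.1 kcal/mol on the mean and comes within two kcal/mol for 79% of them. Left out in its turn, this reaction is given 26.6 kcal/mol. Calculated, the barrier is 26.1 kcal/mol. Against the card's middle eight tenths this barrier lies inside the span. The estimate is 0.5 kcal/mol too high; this miss is smaller than the card's mean error, 1.1 kcal/mol. At the saddle point, C2-N8 measures 2.19 Å to 2.26 Å in eight of ten of the card's reactions, 2.20 Å by the card's estimate and 2.20 Å in the calculation; C2-C7 measures 1.60 Å to 1.64 Å in eight of ten of the card's reactions, 1.60 Å by the card's estimate and 1.60 Å in the calculation; N8-N4 measures 1.75 Å to 1.81 Å in eight of ten of the card's reactions, 1.79 Å by the card's estimate and 1.79 Å in the calculation. Judged by how far the bond changes have come, the transition state is early.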